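`[CH:3]#[N+:8][O-:1].O=C1CC[CH:7]=[C:5]1Br`

Take the ring of five atoms in which the bonds change, C3, N8, O1, C5 and C7, and find it in the reaction as drawn: `[CH:3]#[N+:8][O-:1].O=C1CC[CH:7]=[C:5]1Br>>O=C1CC[C@@H:7]2[CH:3]=[N:8][O:1][C@:5]12Br`. As drawn, from left to right, this step is a 1,3-dipolar cycloaddition of a nitrile oxide to an alkene.

What do you have on the left? The first molecule, `[CH:3]#[N+:8][O-:1]`, is a chain of three heavy atoms: C3 carries one hydrogen and a triple bond to N8, N8 bears a positive formal charge, and O1 bears a negative one. The second, `O=C1CC[CH:7]=[C:5]1Br`, is a cyclopentenone, a carbon ring with a ketone group and with C7-C5 as its double bond. Bromine is the substituent on C5, the alkene carbon next to the ketone carbon, and C7 has one hydrogen.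

And on the right? You have one molecule, `O=C1CC[C@@H:7]2[CH:3]=[N:8][O:1][C@:5]12Br`, in which two rings of five atoms share the C7-C5 bond. Which bonds are new? C3-C7 forms, joining the nitrile oxide's carbon to C7, and O1-C5 forms, joining its oxygen to the carbon with the bromine. What is gone? C7-C5 drops to a single bond, C3-N8 is drawn double where it was triple, and the formal charges on N8 and O1 have disappeared. The product is drawn as one stereoisomer, with C7 and C5 as its stereocentres.

The geometries, the harmonic frequencies and the energies all come from one level, B3LYP-D3(BJ)/def2-SVP in the gas phase; both reaction energies are taken between the separate, relaxed molecules of the two sides, the reactant side's energy being taken off the product side's; in this class two molecules become one; each species counts as an ideal gas at 1 atm, 298.15 K. The electronic reaction energy of this step, -36.1 kcal/mol, becomes -19.4 kcal/mol in free energy: the correction amounts to +16.7 kcal/mol. The entropy term alone comes to +13.8 kcal/mol: the product is one molecule where two moved and turned freely, and that motion is now vibration; beside the entropy term stands +2.9 kcal/mol of zero-point energy and thermal enthalpy. Class aside, over 22,021 computed steps in which two molecules become one, none larger than 28 non-hydrogen atoms, the corrections have their median at +18.1 kcal/mol; +16.1 kcal/mol to +19.7 kcal/mol holds four in five; for a step whose class is not counted, that gives: electronic reaction energy plus 18.1 kcal/mol, margin 2.0 kcal/mol. That count is mostly of cycloadditions, though, and a whole class of any kind can lie outside its margin, often at about 15 kcal/mol. For the 1,539 steps counted in this class alone the correction has a median of +17.3 kcal/mol and spans +15.4 kcal/mol to +18.5 kcal/mol in four cases of five; the step told here stands inside that range. Knowing the class sharpens the estimate: add 17.3 kcal/mol to the electronic reaction energy of a further step to reach the one in free energy, margin 1.9 kcal/mol, as far as that range reaches from the median; what the margin covers is the correction's spread, not the error of a reaction energy. On this step the coarser rule gives -18.0 kcal/mol against -19.4 kcal/mol computed: 1.4 kcal/mol apart, inside the coarser rule's margin of 2.0 kcal/mol. Worked with the class's median, -36.1 kcal/mol plus 17.3 kcal/mol comes to -18.8 kcal/mol, 0.6 kcal/mol from the computed -19.4 kcal/mol, inside the class's margin of 1.9 kcal/mol; on this step the class's rule is the closer of the two.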